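`F/[CH:6]=[CH:2]/[CH:5]=[CH2:3].O=C[C:1](F)=[CH2:8]`

Six atoms make up the ring in which the bonds change: C6, C2, C5 and C3 of the diene `F/[CH:6]=[CH:2]/[CH:5]=[CH2:3]`, and C1 and C8 of the dienophile `O=C[C:1](F)=[CH2:8]`. C6 carries one fluorine; C1 carries the other and also bears the formyl group. Two bonds form on every path, and the fork lies in which ends pair up. The meta pairing joins C3 to C1 and C6 to C8, as drawn in `F/[CH:6]=[CH:2]/[CH:5]=[CH2:3].O=C[C:1](F)=[CH2:8]>>O=C[C@@:1]1(F)[CH2:3][CH:5]=[CH:2][C@@H:6](F)[CH2:8]1`. The ortho pairing joins C3 to C8 and C6 to C1, as drawn in `F/[CH:6]=[CH:2]/[CH:5]=[CH2:3].O=C[C:1](F)=[CH2:8]>>O=C[C@@:1]1(F)[C@@H:6](F)[CH:2]=[CH:5][CH2:3][CH2:8]1`. In both pairings C3-C5 drops to a single bond, C2-C6 drops to a single bond, C1-C8 drops to a single bond and C5-C2 rises to a double bond.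

Each pairing then splits by name. With the formyl group as reference, endo has it pointing towards the diene's two inner carbons and exo has it pointing away from them. All four transition states are s-cis, with the oxygen of the carbonyl group on C1 on the same side of its bond to C1 as the double bond C1-C8. Four paths, then, each with its own product side: endo meta `O=C[C@@]1(F)CC=C[C@@H](F)C1`, endo ortho `O=C[C@]1(F)CCC=C[C@@H]1F`, exo meta `O=C[C@]1(F)CC=C[C@@H](F)C1`, exo ortho `O=C[C@]1(F)CCC=C[C@H]1F`.

Bond orders are Wiberg bond orders in the IAO basis and charges are IAO charges, at B3LYP-D3(BJ)/def2-SVP.

Open questions. How far apart are the atoms of the two new bonds at each transition state? Which new bond has come further? How high is each barrier, and do the four paths separate?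

Distances now. For the meta pairing the calculation finds 2.48 Å for C3-C1 and 2.07 Å for C6-C8 at the transition state of the endo meta path. Its exo twin has 2.48 Å for C3-C1 and 2.07 Å for C6-C8 at the transition state of the exo meta path. The ortho pairing has 2.02 Å for C3-C8 and 2.60 Å for C6-C1 at the transition state of the endo ortho path. Its exo twin has 2.03 Å for C3-C8 and 2.62 Å for C6-C1 at the transition state of the exo ortho path.

Now the heights. Unless something else is named, an energy here is an electronic energy at ωB97M-V/def2-TZVP on geometries from B3LYP-D3(BJ)/def2-SVP in the gas phase and a barrier is counted from the separated molecules. In rising order of the barrier in electronic energy above the separated molecules at ωB97M-V/def2-TZVP//B3LYP-D3(BJ)/def2-SVP in the gas phase: the endo meta path, 17.5 kcal/mol, and the endo ortho path, 17.6 kcal/mol, and the exo meta path, 17.6 kcal/mol, and the exo ortho path, 18.1 kcal/mol, about the same. Set the endo pair side by side: the barrier in electronic energy above the separated molecules at ωB97M-V/def2-TZVP//B3LYP-D3(BJ)/def2-SVP in the gas phase of the endo ortho path and that of the endo meta path lie 0.1 kcal/mol apart, which counts as about the same. The endo meta path and the endo ortho path lie too close to name a winner. Put exo meta beside endo meta: the barrier in electronic energy above the separated molecules at ωB97M-V/def2-TZVP//B3LYP-D3(BJ)/def2-SVP in the gas phase of the exo meta path and that of the endo meta path lie 0.1 kcal/mol apart, which counts as about the same. Then exo ortho beside endo meta: the barrier in electronic energy above the separated molecules at ωB97M-V/def2-TZVP//B3LYP-D3(BJ)/def2-SVP in the gas phase of the exo ortho path and that of the endo meta path lie 0.6 kcal/mol apart, which counts as about the same. Across the four paths the calculation has a range of 0.6 kcal/mol between the lowest and the highest value of the barrier in electronic energy above the separated molecules at ωB97M-V/def2-TZVP//B3LYP-D3(BJ)/def2-SVP in the gas phase in the series.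

What about the product side? Here the computed values start with a reaction energy on the endo meta path of -49.8 kcal/mol in electronic energy between the separate, relaxed molecules of the two sides at ωB97M-V/def2-TZVP//B3LYP-D3(BJ)/def2-SVP in the gas phase. Next comes a reaction energy on the endo ortho path of -47.5 kcal/mol in electronic energy between the separate, relaxed molecules of the two sides at ωB97M-V/def2-TZVP//B3LYP-D3(BJ)/def2-SVP in the gas phase. Then comes a reaction energy on the exo meta path of -48.8 kcal/mol in electronic energy between the separate, relaxed molecules of the two sides at ωB97M-V/def2-TZVP//B3LYP-D3(BJ)/def2-SVP in the gas phase. And there is a reaction energy on the exo ortho path of -47.9 kcal/mol in electronic energy between the separate, relaxed molecules of the two sides at ωB97M-V/def2-TZVP//B3LYP-D3(BJ)/def2-SVP in the gas phase.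

Back to the transition states: which new bond has come further, path by path? In the meta pairing, C6-C8 is further along than C3-C1 at the transition state of the endo meta path. With the exo name, at the transition state of the exo meta path, C3-C1 is less advanced than C6-C8. In the ortho pairing, at the transition state of the endo ortho path, C6-C1 is less advanced than C3-C8. With the exo name, C3-C8 is further along than C6-C1 at the transition state of the exo ortho path.

How are the two dienophile carbons charged there? The meta pairing shows C1 with a charge of 0.23 e at the transition state of the endo meta path beside C8 with a charge of -0.30 e. Its exo twin shows C1 with a charge of 0.24 e at the transition state of the exo meta path beside C8 with a charge of -0.30 e. The ortho pairing shows C1 with a charge of 0.21 e at the transition state of the endo ortho path beside C8 with a charge of -0.27 e. Its exo twin shows C1 with a charge of 0.21 e at the transition state of the exo ortho path beside C8 with a charge of -0.27 e.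

As for position along the path, the transition state is early in all four paths.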